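Notes to self on `Fc1ccc([C:2]#[N+:8][O-:1])cc1.C/[CH:4]=[CH:7]/C(F)(F)F>>C[C@@H:4]1[C:2](c2ccc(F)cc2)=[N:8][O:1][C@H:7]1C(F)(F)F`.

On seeing the two structures the forecaster thought of one single ring closure, with C2 joining C4 and O1 joining C7. As drawn, from left to right, this step is a 1,3-dipolar cycloaddition of a nitrile oxide to an alkene. Partner A is `[O-:1][N+:8]#[C:2]c1ccc(F)cc1`, which bears O1, C2 and N8, and partner B is `C/[CH:4]=[CH:7]/C(F)(F)F`, which bears C4 and C7.

Reading the drawing: C2 carries a fluorophenyl ring and is bonded to N8, and N8 is bonded to O1. C4 carries a methyl group and C7 carries a trifluoromethyl group, and a double bond joins the two. Two bonds form, C2-C4 and O1-C7. C2-N8 is drawn triple on the left and double on the right. C4-C7 drops to a single bond. The product ring holds five atoms.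

The forecaster judged that this trans alkene would be somewhat hindered and would be only weakly activated. It reasoned that these two features should decide the height of the barrier. The forecaster mistook C2 for the more nucleophilic end of partner A, which in a nitrile oxide is the oxygen, and reasoned that C4 would be the less hindered carbon of partner B. It expected the C2-C4 distance at the transition state to be the shorter one and the O1-C7 distance the longer one. The forecaster assumed that both forming bonds would stay extended at the saddle point and that partner B would be only slightly pyramidalized. It concluded that the transition state should be early for a ring closure expected to release energy.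

Now the calculation. Here the level is ωB97M-V/def2-TZVP//B3LYP-D3(BJ)/def2-SVP in the gas phase, energies are told in electronic energy and a barrier is measured from the complex of the two partners, save where something else is named. The height of the climb comes out as a 21.0 kcal/mol barrier at ωB97M-V/def2-TZVP//B3LYP-D3(BJ)/def2-SVP in the gas phase, in electronic energy, above the complex of the two partners. The blind forecast of 14.0 kcal/mol for the barrier in electronic energy above the complex of the two partners at ωB97M-V/def2-TZVP//B3LYP-D3(BJ)/def2-SVP in the gas phase came out 7.0 kcal/mol too low. Across the whole step the calculation gives a -42.7 kcal/mol reaction energy at ωB97M-V/def2-TZVP//B3LYP-D3(BJ)/def2-SVP in the gas phase, in electronic energy, between the minima at the two ends of the path. The path has a single stage.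

Next, the geometry of the two new bonds. The optimised product ring has a C2-C4 distance of 1.52 Å at the product end of the path and an O1-C7 distance of 1.43 Å. The saddle point has a C2-C4 distance of 2.19 Å at the transition state. The forecast of 2.20 Å for C2-C4 came out 0.01 Å too long, which counts as a hit. Its counterpart comes at an O1-C7 distance of 2.28 Å. The forecast of 2.50 Å for O1-C7 came out 0.22 Å too long.

What about the frontier orbitals of the separate partners? Partner A has the HOMO of partner A at -6.5 eV at B3LYP-D3(BJ)/def2-SVP and the LUMO of partner A at -1.6 eV at B3LYP-D3(BJ)/def2-SVP. Partner B has the HOMO of partner B at -7.8 eV at B3LYP-D3(BJ)/def2-SVP and the LUMO of partner B at -0.6 eV at B3LYP-D3(BJ)/def2-SVP. Crossing the two pairs, the gap from the HOMO of partner B to the LUMO of partner A at B3LYP-D3(BJ)/def2-SVP, 6.3 eV, is larger than the gap from the HOMO of partner A to the LUMO of partner B at B3LYP-D3(BJ)/def2-SVP, 6.0 eV.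

Now charges and bonds at the saddle point. Bond orders are Wiberg bond orders in the IAO basis and charges are IAO charges, at B3LYP-D3(BJ)/def2-SVP. On the charge side, the transition state carries 0.03 e on C2 at the transition state as one entry of a pair: C2 starts from 0.00 e on C2 at the reactant end of the path. O1 shows -0.37 e on O1 and -0.29 e on O1 at the transition state. C4 shows -0.08 e on C4 at the reactant end of the path and -0.12 e on C4 at the transition state. C7 shows -0.22 e on C7 at the reactant end of the path and -0.17 e on C7 at the transition state. Counted by whole partners, the saddle point has a net charge of 0.01 e on partner A at the transition state and a net charge of -0.01 e on partner B at the transition state.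

The forming bonds show C2-C4 with a bond order of 0.31 at the transition state and O1-C7 with a bond order of 0.23. The bonds of the old skeleton show C2-N8 with a bond order of 2.05, C4-C7 with a bond order of 1.59 and O1-N8 with a bond order of 1.42. C2-C4 has made 32% of its change in bond order, and O1-C7 has made 24% of its change in bond order. On average the two forming bonds stand at 28% of their change in bond order, with a synchronicity of 0.86 at the transition state. As to the position of the saddle point along the path, the blind forecast that the transition state would be early holds: the saddle point is early.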